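`O=[C:3]1[CH2:4][CH2:7][C@@H:1]1F`

The bonds at issue, C4-C7 and C1-C3, stand in the labelled reaction `O=[C:3]1[CH2:4][CH2:7][C@@H:1]1F>>O=[C:3]=[CH2:4].F[CH:1]=[CH2:7]`. As drawn, from left to right, this step is a [2+2] cycloreversion of a cyclobutanone to a ketene and an alkene. The reactant `O=[C:3]1[CH2:4][CH2:7][C@@H:1]1F` has a ring of four carbon atoms, joined in the order C3, C4, C7, C1. C3 is the carbonyl carbon, and C4 and C7 are methylene carbons. C1, the ring neighbour of C3, carries one fluorine and one hydrogen and is the stereocentre of the reactant. C4-C7 breaks, and C1-C3 breaks; these two bonds lie on opposite sides of the ring. C3 and C4 make up the ketene `O=[C:3]=[CH2:4]`. C4-C3 rises to a double bond. C1 and C7 make up fluoroethene `F[CH:1]=[CH2:7]`. C7-C1 rises to a double bond. Each barrier stands above the reactant at its lowest located minimum; the geometries are those optimised in the gas phase, and a solvent model enters by single-point energies on them; the level is B3LYP-D3(BJ)/def2-SVP throughout, and the kind of energy is electronic. This step's barrier stands at 51.0 kcal/mol in a conductor-like polarizable continuum model of acetonitrile and at 52.5 kcal/mol in the SMD (solvation model based on density) continuum model of acetonitrile, and the shift is +1.5 kcal/mol. Among the steps counted for the class, 53 in all, the shifts centre on a median of +1.1 kcal/mol, with eight of ten inside +0.8 kcal/mol to +1.4 kcal/mol; this step belongs to those counted and lies above that span. For a further step that belongs to this class, its barrier in the conductor-like model of acetonitrile plus 1.1 kcal/mol stands for the one in the SMD model of acetonitrile; the margin on that is 0.3 kcal/mol, the span's greatest distance from the median; no error of a continuum model is in that margin, only the spread of the shift. This step's barrier by the rule is 51.0 kcal/mol plus 1.1 kcal/mol, which is 52.1 kcal/mol; the calculation in the SMD model of acetonitrile gives 52.5 kcal/mol; the gap, 0.4 kcal/mol, lies outside the margin; with nothing added the gap would be 1.5 kcal/mol.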